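`COC(=O)[c:4]1c(=O)o[cH:9][cH:1][cH:6]1.C[C:8](CO)=[CH2:3]`

Start with what sits where. The pyrone is a six-membered ring. Its C4 carries the methyl ester and stands right next to the lactone carbonyl, while C9 is bonded to the ring oxygen, with C1 and C6 lying between C9 and C4. On the alkene, C8 carries a methyl group and a hydroxymethyl group, and C3 is a bare methylene end. The step as drawn is `COC(=O)[c:4]1c(=O)o[cH:9][cH:1][cH:6]1.C[C:8](CO)=[CH2:3]>>COC(=O)[C@@:4]12C(=O)O[C@@H:9]([CH:1]=[CH:6]1)[C@:8](C)(CO)[CH2:3]2`. The step drawn here, read from left to right, is a Diels-Alder reaction of a 2-pyrone with an alkene. Two new bonds form, C4-C3 and C9-C8. C3-C8, C4-C6 and C1-C9 each drop to a single bond, and C6-C1 rises to a double bond. In the drawn product C4 and C9 are the bridgeheads, and C8 is a quaternary carbon.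

From these structures the forecaster reasoned that the ester and the lactone carbonyl would pull electron density out of the diene. It mistook C4 for the most electrophilic diene end, which with both of those groups on C4 is the far end, C9, and it reasoned that C3 should be the most nucleophilic alkene end. The forecaster concluded that C4-C3 should change ahead of C9-C8. The forecaster expected one continuous stage with a single saddle, and no diradical or zwitterion along the way. The forecaster judged that the transition state would be central in its geometry. The electronic match of the partners, as the forecaster saw it, should hold the barrier down; the lost stabilization of the pyrone and the cost of building the quaternary carbon at C8 would push it up.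

Now the calculation. What follows is electronic energy at B3LYP-D3(BJ)/def2-SVP in the gas phase wherever nothing else is named, with each barrier counted from the complex of the two partners. Bond orders are Wiberg bond orders in the IAO basis.

Watch C3 and C8 as the new partners of C4 and C9: at 1% of the stretch of the path in which the bonds change the electronic energy at B3LYP-D3(BJ)/def2-SVP in the gas phase is 15.4 kcal/mol above the complex of the two partners, with C4-C3 at 2.65 Å (bond order 0.05), C9-C8 at 2.65 Å (0.05).

Where does the transition state lie? The transition state lies at 46% of the stretch of the path in which the bonds change. The blind forecast that the transition state would be central does not hold: judged by how far the bond changes have come, the transition state is early. The climb to that saddle comes out as a 27.6 kcal/mol barrier in electronic energy above the complex of the two partners at B3LYP-D3(BJ)/def2-SVP in the gas phase. Beside it stands a 29.8 kcal/mol barrier in electronic energy above the complex of the two partners at ωB97M-V/def2-TZVP//B3LYP-D3(BJ)/def2-SVP in the gas phase. On the height, the blind forecast of 24.0 kcal/mol for the barrier in electronic energy above the complex of the two partners at B3LYP-D3(BJ)/def2-SVP in the gas phase was 3.6 kcal/mol too low. The blind forecast that the path would run in one stage holds: the path has a single stage.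

Do C4-C3 and C9-C8 change together or one after the other? C4-C3 is half changed at 55% of the stretch of the path in which the bonds change, and C9-C8 is half changed at 50% of that stretch. The blind forecast that C4-C3 would change before C9-C8 along the path has the numbers leaning against it: they put C9-C8 ahead, though not by enough on every measure for a firm call.

Now C4-C3 and C9-C8 once more: at 50% of the stretch of the path in which the bonds change the electronic energy at B3LYP-D3(BJ)/def2-SVP in the gas phase is 27.4 kcal/mol above the complex of the two partners, with C4-C3 at 2.24 Å (bond order 0.40), C9-C8 at 2.09 Å (0.47). At 50% of that stretch the path is not yet at its end: the energy there lies 40.5 kcal/mol above the minimum at the product end of the path. The path closes with a -13.1 kcal/mol reaction energy in electronic energy between the minima at the two ends of the path at B3LYP-D3(BJ)/def2-SVP in the gas phase. With the geometries unchanged, a better level, ωB97M-V/def2-TZVP, gives this step a reaction energy of -21.4 kcal/mol.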